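The forecaster thought of the methylthio group at once on seeing `CS/[CH:3]=[CH:6]/[CH:5]=[CH2:8].c1cncc(C[CH:1]=[O:7])c1>>CS[C@H:3]1[CH:6]=[CH:5][CH2:8][C@@H:1](Cc2cccnc2)[O:7]1`.

The step drawn here, read from left to right, is a hetero-Diels-Alder reaction of a diene with a heterodienophile.

Partner A is `[CH2:8]=[CH:5]/[CH:6]=[CH:3]/SC`, which bears C3, C5, C6 and C8, and partner B is `[O:7]=[CH:1]Cc1cccnc1`, which bears C1 and O7.

What can be read off the drawing itself? Partner A is a chain of four carbons running C3, C6, C5, C8, with the methylthio group on C3 and a methylene end at C8. Partner B is an aldehyde: C1 is the carbonyl carbon, O7 is its oxygen, and C1 carries the pyridylmethyl group. Two bonds form, C8-C1 and C3-O7, and they close the six-membered ring of the product, `CS[C@H:3]1[CH:6]=[CH:5][CH2:8][C@@H:1](Cc2cccnc2)[O:7]1`, which holds O7, C3, C6, C5, C8 and C1. C5-C6 rises to a double bond, while C8-C5, C6-C3 and C1-O7 each drop to a single bond. The product has two stereocentres, C3 and C1.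

Which of the two new bonds should lead? The forecaster reasoned that the sulfur lone pair would push electron density mainly onto the far terminus, C8. It expected C8 to be the most nucleophilic site of the diene and C1 to be the electrophilic site of the aldehyde. It expected C8-C1 to form first, with C3-O7 lagging well behind. The forecaster argued that oxygen would be a poor nucleophile toward C3 until the carbon-carbon bond was largely formed. It reasoned that sulfur conjugation would keep C3 only weakly electrophilic. The distance C3-O7 was thought to stay considerably longer than the distance C8-C1.

Where along the path should the saddle point stand? The forecaster reasoned that one bond well advanced and one far from formed would put the geometry as a whole midway. It concluded that the position should be central.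

How high should the climb be? The forecaster reasoned that an unactivated aldehyde and a simple diene would react slowly. It thought the donor on the diene would raise its frontier orbital and help. The forecaster judged that the uneven path would concentrate some charge separation, which would count against the reaction. It concluded with one figure for the enthalpy above the separated molecules.

Now to the calculation, which locates a saddle point with a single imaginary frequency of 467i cm-1. Here the path has a single stage. The six reacting atoms form a ring at this point, and the arrangement is endo.

How long are the two new contacts there? The optimised structure has a C8-C1 distance of 1.89 Å at the transition state. The forecast of 2.05 Å for C8-C1 came out 0.16 Å too long. The other contact comes with a C3-O7 distance of 2.31 Å. The forecast of 2.45 Å for C3-O7 came out 0.14 Å too long, which counts as a hit. The closed ring has a C8-C1 distance of 1.53 Å at the product end of the path and a C3-O7 distance of 1.40 Å.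

How far have the bonds come at the saddle point? The bond orders are of Wiberg's kind, in the IAO basis and the charges are IAO charges, at B3LYP-D3(BJ)/def2-SVP. The two new bonds carry C8-C1 with a bond order of 0.56 at the transition state and C3-O7 with a bond order of 0.21. The old carbon chain shows C5-C6 with a bond order of 1.43, C8-C5 with a bond order of 1.33 and C6-C3 with a bond order of 1.45. The carbonyl stands with C1-O7 with a bond order of 1.41. Counted as progress, C8-C1 stands at 56% of its change in bond order, and C3-O7 stands at 20% of its change in bond order. The two forming bonds have made 38% of their change in bond order on average. The blind forecast that the transition state would be central does not hold: this is an early transition state.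

What happens to the charges on the carbonyl atoms? The oxygen goes from a charge of -0.39 e on O7 at the reactant end of the path to a charge of -0.54 e on O7 at the transition state. Its carbon goes from a charge of 0.28 e on C1 at the reactant end of the path to a charge of 0.18 e on C1 at the transition state.

What remains is the energy, and one convention covers it: unless something else is named, barriers are counted from the separated molecules and given in enthalpy, in the gas phase, at PBE0-D3(BJ)/def2-SVP//B3LYP-D3(BJ)/def2-SVP. Each partner pays for its distortion, and the distorted pair then interact: the 24.0 kcal/mol of electronic energy to distort partner A, the 18.8 kcal/mol of electronic energy to distort partner B and the electronic interaction energy of -32.9 kcal/mol between them add up to the barrier of 9.9 kcal/mol in electronic energy above the separated molecules at B3LYP-D3(BJ)/def2-SVP in the gas phase. The frontier orbitals of the two partners come next: the gap from the HOMO of partner A to the LUMO of partner B at B3LYP-D3(BJ)/def2-SVP, 4.6 eV, is smaller than the gap from the HOMO of partner B to the LUMO of partner A at B3LYP-D3(BJ)/def2-SVP, 5.9 eV. The whole step comes with a reaction energy that comes to -32.6 kcal/mol between the separate, relaxed molecules of the two sides, in enthalpy at PBE0-D3(BJ)/def2-SVP//B3LYP-D3(BJ)/def2-SVP in the gas phase.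

That leaves the height of the climb itself. The barrier in enthalpy above the separated molecules in the gas phase, always with the saddle point and the minima on both sides as optimised at B3LYP-D3(BJ)/def2-SVP, comes to 11.4 kcal/mol at B3LYP-D3(BJ)/def2-SVP, 16.0 kcal/mol at B3LYP-D3(BJ)/def2-TZVP, 15.3 kcal/mol at M06-2X/6-31G(d), 16.7 kcal/mol at ωB97X-D/6-311+G(d,p) and 9.9 kcal/mol at PBE0-D3(BJ)/def2-SVP. The blind forecast of 21.0 kcal/mol for the barrier in enthalpy above the separated molecules at PBE0-D3(BJ)/def2-SVP//B3LYP-D3(BJ)/def2-SVP in the gas phase came out 11.1 kcal/mol too high.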